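In `CO[C:9](/[CH:7]=[N:3]/C)=[N+:6]=[N-:8]>>CO[c:9]1[cH:7][n:3](C)[n:8][n:6]1`, N3-N8 is the one bond that has to be made, while C7-C9, N3-C7, N6-C9 and N6-N8 stay in place with their bond orders changing. The step drawn here, read from left to right, is a ring closure of an alpha-diazoimine to a 1,2,3-triazole.

Start with the open-chain reactant. C9 is the diazo carbon: it carries the methoxy group through its oxygen, it is joined to C7 by a single bond, and it is double-bonded to N6. N6 is the middle atom of the diazo group and bears a formal plus charge. N8 is the end atom of that group and bears a formal minus charge. C7 is the imine carbon, with one hydrogen on it and a double bond to N3. N3 is the imine nitrogen, and its other neighbour is a methyl group. Read along the chain, the five atoms run N8, N6, C9, C7, N3, so the two atoms that have to meet are the two ends of this chain.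

Once N3-N8 forms, the chain closes on itself, and the product has a new five-membered ring of three nitrogens and two carbons. In that ring N3-C7 and N6-C9 drop to single bonds and C7-C9 gains double-bond character. N6-N8, drawn double in the diazo group, is now a link between two ring nitrogens. The two formal charges of the diazo group are gone from the drawn product. N3 now bears C7, N8 and its methyl group, C7 keeps its hydrogen, and C9 keeps its methoxy group.

Electronic energies in the gas phase, barriers from the reactant at its lowest located minimum; both levels on geometries from B3LYP-D3(BJ)/def2-SVP. At B3LYP-D3(BJ)/def2-SVP this step's barrier is 6.0 kcal/mol, at ωB97M-V/def2-TZVP 7.8 kcal/mol: a move by +1.8 kcal/mol. Its class, 64 steps computed alike, has a median of +1.9 kcal/mol for that change, with eight of ten from +0.4 kcal/mol to +2.6 kcal/mol: this step lies inside that span. For a next step of this class computed alike: add the class's median to the barrier at B3LYP-D3(BJ)/def2-SVP and allow for 1.5 kcal/mol: so near the sum came to the barrier at ωB97M-V/def2-TZVP in eight of ten or more of these steps. For this step too the sum came within the allowance: 7.9 kcal/mol, 0.1 kcal/mol from its barrier at ωB97M-V/def2-TZVP.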